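Which bonds have to be made and broken in `C[C:2](C)([S@+:4](c1ccncc1)[CH2-:5])[CH3:9]>>c1cc([S:4][CH3:5])ccn1.C[C:2](C)=[CH2:9]`?

The step drawn here, read from left to right, is an alpha',beta elimination of a free sulfonium ylide over five centres, the ylide carbon taking the beta hydrogen, giving an alkene and a sulfide.

One bond forms, H9-C5. Two bonds break, H9-C9 and C2-S4.

What sits at the reacting atoms? The reactant is a single molecule, neutral overall, with a formal positive charge on S4 and a formal negative charge on C5. S4 bears three different carbon groups: C5, C2 and a pyridine ring joined through the ring carbon opposite the nitrogen. The drawing fixes the configuration at S4. C5 is a methylene carbon with two hydrogens of its own. C2 is the quaternary carbon of a tert-butyl group, bonded to S4, to two methyl groups and to C9. C9 is a third methyl carbon, and H9 is one of its three hydrogens.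

What is new in the products? C9-C2 rises to a double bond, with two methyl groups now on C2 and two hydrogens on C9; the alkene is `[CH2:9]=[C:2](C)C`. In the sulfide `[CH3:5][S:4]c1ccncc1`, S4 carries no formal charge and bears the pyridine ring and C5, now a methyl carbon that holds the former H9.

Both barriers are electronic energies in the gas phase, counted from the reactant at its lowest located minimum, on geometries from B3LYP-D3(BJ)/def2-SVP.

Between B3LYP-D3(BJ)/def2-SVP and B3LYP-D3(BJ)/def2-TZVP this step's barrier moves by +3.4 kcal/mol: from 8.8 kcal/mol to 12.2 kcal/mol.

In its class the 62 steps computed alike have a median move of +3.5 kcal/mol; the middle eight tenths reach from +3.1 kcal/mol to +4.0 kcal/mol: this step lies inside that span.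

On a next step computed alike the B3LYP-D3(BJ)/def2-SVP barrier and the class's median together estimate the barrier that B3LYP-D3(BJ)/def2-TZVP would give, allowance 0.5 kcal/mol: among the steps counted the allowance covered eight of ten or more.

By themselves this step's two barriers differ by 3.4 kcal/mol; the class's median added gives a sum of 12.3 kcal/mol, 0.1 kcal/mol away: within the allowance.

This step is itself among the 62 steps counted. With the geometries unchanged, a better level, ωB97M-V/def2-TZVP, gives this step a barrier of 19.6 kcal/mol.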